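The question asks how high the barrier stands for `CC[B:2](CC)[CH2:6]/[CH:5]=[CH:7]/OC>>CC[B:2](CC)[C@@H:7](OC)[CH:5]=[CH2:6]`, and what that barrier comes to under each way of counting it. Boron B2 carries two ethyl groups and the methylene carbon C6. C6 is joined to C5, C5 is double-bonded to C7, and C7 bears the methoxy group. In the product, C7 bears both boron and the methoxy group, and C5 is double-bonded to the end carbon C6. Read from the drawing, B2-C7 forms, B2-C6 breaks, C5-C7 drops to a single bond and C6-C5 rises to a double bond. The step drawn here, read from left to right, is a 1,3-borotropic shift of an allylboron compound.

The forecaster reasoned that the product would give up the conjugation of the enol ether and the substitution of the alkene. To the forecaster, the new pairing of oxygen and boron on C7 would bring a small gain, and that gain should be outweighed by the loss. The step should therefore run uphill. The forecaster assumed a low intrinsic barrier for the shift and expected the uphill bias to add to it.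

For the energies, here the level is ωB97M-V/def2-TZVP//B3LYP-D3(BJ)/def2-SVP in the gas phase, energies are told in electronic energy and a barrier is measured from the reactant at its lowest located minimum, save where something else is named. The calculation finds a barrier that comes to 15.7 kcal/mol above the reactant at its lowest located minimum, in electronic energy at ωB97M-V/def2-TZVP//B3LYP-D3(BJ)/def2-SVP in the gas phase. The blind forecast of 17.0 kcal/mol for the barrier in electronic energy above the reactant at its lowest located minimum at ωB97M-V/def2-TZVP//B3LYP-D3(BJ)/def2-SVP in the gas phase turned out 1.3 kcal/mol too high, which counts as a hit.

The kind of energy comes next, starting from that bare electronic value. Zero-point energy enters first, with a barrier that comes to 16.7 kcal/mol above the reactant at its lowest located minimum, in electronic energy with zero-point energy at ωB97M-V/def2-TZVP//B3LYP-D3(BJ)/def2-SVP in the gas phase. Enthalpy brings a barrier that comes to 15.8 kcal/mol above the reactant at its lowest located minimum, in enthalpy at ωB97M-V/def2-TZVP//B3LYP-D3(BJ)/def2-SVP in the gas phase. Free energy then gives a barrier that comes to 19.2 kcal/mol above the reactant at its lowest located minimum, in free energy (harmonic, 1 atm) at ωB97M-V/def2-TZVP//B3LYP-D3(BJ)/def2-SVP in the gas phase. The treatment of low modes after Grimme gives each vibration an entropy between that of a harmonic oscillator and that of a free rotor, closer to the rotor the softer the vibration, while zero-point energy and enthalpy stay harmonic. With that treatment the step shows a barrier that comes to 18.0 kcal/mol above the reactant at its lowest located minimum, in free energy (low modes after Grimme, 1 atm) at ωB97M-V/def2-TZVP//B3LYP-D3(BJ)/def2-SVP in the gas phase. The standard state is the last choice of this kind. The harmonic treatment then yields a barrier that comes to 19.2 kcal/mol above the reactant at its lowest located minimum, in free energy (harmonic, 1 M) at ωB97M-V/def2-TZVP//B3LYP-D3(BJ)/def2-SVP in the gas phase. The treatment after Grimme yields a barrier that comes to 18.0 kcal/mol above the reactant at its lowest located minimum, in free energy (low modes after Grimme, 1 M) at ωB97M-V/def2-TZVP//B3LYP-D3(BJ)/def2-SVP in the gas phase.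

The starting point of the count can be chosen as well, since the minimum at the reactant end of the path is a zero of its own. Counted from there, the same saddle point carries a barrier that comes to 13.0 kcal/mol above the minimum at the reactant end of the path, in electronic energy at ωB97M-V/def2-TZVP//B3LYP-D3(BJ)/def2-SVP in the gas phase.

As for where the step leads, the blind forecast of 4.0 kcal/mol for the reaction energy in electronic energy between the reactant and the product, each at its lowest located minimum at ωB97M-V/def2-TZVP//B3LYP-D3(BJ)/def2-SVP in the gas phase turned out 2.0 kcal/mol too low, which counts as a hit. The step has a reaction energy of 6.0 kcal/mol between the reactant and the product, each at its lowest located minimum, in electronic energy at ωB97M-V/def2-TZVP//B3LYP-D3(BJ)/def2-SVP in the gas phase. The path has a reaction energy of 5.2 kcal/mol between the minima at the two ends of the path, in electronic energy at ωB97M-V/def2-TZVP//B3LYP-D3(BJ)/def2-SVP in the gas phase. The path also has a reaction energy of 6.3 kcal/mol between the minima at the two ends of the path, in electronic energy at B3LYP-D3(BJ)/def2-SVP in the gas phase.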